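Two bonds have to be made in the step `C/[C:4](C1OCCO1)=[S+:7]\[O-:6].O=C[CH:9]=[CH2:3]>>C[C@@:4]1(C2OCCO2)[S:7][O:6][C@H:9](C=O)[CH2:3]1`: the new bonds are C4-C3 and O6-C9. None is drawn as broken outright. C4-S7 drops to a single bond, and C3-C9 drops to a single bond. On the left, C4 carries a methyl group and a ring with two oxygens, S7 bears a formal positive charge and O6 a formal negative one. C3 is the methylene end of the alkene, and C9 carries the formyl group. On the right, the formal charges are gone, and C4, C3, C9, O6 and S7 stand in a new ring of five atoms.

The step drawn here, read from left to right, is a 1,3-dipolar cycloaddition of a sulfine (a thiocarbonyl oxide) to an alkene.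

The saddle point and the minima on both sides were optimised at B3LYP-D3(BJ)/def2-SVP in gas phase, and every other level discussed here is a single point on those geometries. At the saddle point the reacting atoms form a ring of five atoms, and the arrangement is endo, with the formyl carbonyl group s-trans to the reacting C3-C9 double bond. Two questions are open. How high is the barrier at each level? And how far does each figure lie from the one at the level of the geometry?

Energies are given in electronic energy at B3LYP-D3(BJ)/def2-SVP in the gas phase, unless something else is named, and a barrier is counted from the separated molecules. The reference figure for this saddle point is a barrier in electronic energy above the separated molecules at B3LYP-D3(BJ)/def2-SVP in the gas phase that comes to 10.1 kcal/mol. The single points begin with a barrier in electronic energy above the separated molecules at B3LYP/def2-SVP//B3LYP-D3(BJ)/def2-SVP in the gas phase that comes to 19.1 kcal/mol. Keeping the same basis set, the next functional yields a barrier in electronic energy above the separated molecules at PBE0-D3(BJ)/def2-SVP//B3LYP-D3(BJ)/def2-SVP in the gas phase that comes to 9.7 kcal/mol, and a third yields a barrier in electronic energy above the separated molecules at ωB97X-D/def2-SVP//B3LYP-D3(BJ)/def2-SVP in the gas phase that comes to 15.4 kcal/mol. Two single points remain, and they share a second basis set. One of them gives a barrier in electronic energy above the separated molecules at PBE0-D3(BJ)/def2-TZVP//B3LYP-D3(BJ)/def2-SVP in the gas phase that comes to 17.5 kcal/mol. The other gives a barrier in electronic energy above the separated molecules at M06-2X/def2-TZVP//B3LYP-D3(BJ)/def2-SVP in the gas phase that comes to 21.5 kcal/mol.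

Now the two ends of the step, the separate reactants and the separate ring product. The reference here is a reaction energy of -41.8 kcal/mol in electronic energy between the separate, relaxed molecules of the two sides at B3LYP-D3(BJ)/def2-SVP in the gas phase. The single points, in the same sequence, start with a reaction energy of -32.1 kcal/mol in electronic energy between the separate, relaxed molecules of the two sides at B3LYP/def2-SVP//B3LYP-D3(BJ)/def2-SVP in the gas phase. Then come a reaction energy of -48.8 kcal/mol in electronic energy between the separate, relaxed molecules of the two sides at PBE0-D3(BJ)/def2-SVP//B3LYP-D3(BJ)/def2-SVP in the gas phase and a reaction energy of -47.4 kcal/mol in electronic energy between the separate, relaxed molecules of the two sides at ωB97X-D/def2-SVP//B3LYP-D3(BJ)/def2-SVP in the gas phase. The pair with the second basis set consists of a reaction energy of -31.3 kcal/mol in electronic energy between the separate, relaxed molecules of the two sides at PBE0-D3(BJ)/def2-TZVP//B3LYP-D3(BJ)/def2-SVP in the gas phase and a reaction energy of -34.6 kcal/mol in electronic energy between the separate, relaxed molecules of the two sides at M06-2X/def2-TZVP//B3LYP-D3(BJ)/def2-SVP in the gas phase.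

That leaves the second question, taken level by level in the sequence used for the barriers. To begin with, in electronic energy in the gas phase, the change from B3LYP-D3(BJ)/def2-SVP to B3LYP/def2-SVP//B3LYP-D3(BJ)/def2-SVP raises the barrier, counted from the separated molecules, by 9.0 kcal/mol. For the next single point, in electronic energy in the gas phase, the change from B3LYP-D3(BJ)/def2-SVP to PBE0-D3(BJ)/def2-SVP//B3LYP-D3(BJ)/def2-SVP moves the barrier, counted from the separated molecules, by 0.4 kcal/mol, which counts as about the same. For the third, in electronic energy in the gas phase, the change from B3LYP-D3(BJ)/def2-SVP to ωB97X-D/def2-SVP//B3LYP-D3(BJ)/def2-SVP raises the barrier, counted from the separated molecules, by 5.3 kcal/mol. Turning to the second basis set, in electronic energy in the gas phase, the change from B3LYP-D3(BJ)/def2-SVP to PBE0-D3(BJ)/def2-TZVP//B3LYP-D3(BJ)/def2-SVP raises the barrier, counted from the separated molecules, by 7.5 kcal/mol. Finally, in electronic energy in the gas phase, the change from B3LYP-D3(BJ)/def2-SVP to M06-2X/def2-TZVP//B3LYP-D3(BJ)/def2-SVP raises the barrier, counted from the separated molecules, by 11.5 kcal/mol.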